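`C=C/[CH:8]=[N+:3](\C)[CH2-:9].C/[CH:1]=[CH:6]/CC#N`

Take nothing on trust, and begin with the ring: five atoms, C8, N3 and C9 from one partner and C1 and C6 from the other, make up the ring in which the bonds change.

The reaction as drawn is `C=C/[CH:8]=[N+:3](\C)[CH2-:9].C/[CH:1]=[CH:6]/CC#N>>C=C[C@H:8]1[N:3](C)[CH2:9][C@H:6](CC#N)[C@H:1]1C`. As drawn, from left to right, this step is a 1,3-dipolar cycloaddition of an azomethine ylide to an alkene.

Read the drawing with care. N3 carries a formal positive charge and a methyl group. C9 is a methylene end with a formal negative charge, and C8 bears the vinyl group. In the other partner, C1 bears a methyl group and C6 a cyanomethyl group. Two bonds form, C8-C1 and C9-C6. C8-N3 drops to a single bond, and C1-C6 drops to a single bond as well.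

The drawn product is a saturated ring of five atoms: N3 is joined to C8 and C9, C8 to C1, C1 to C6, and C6 to C9. N3 and C9 carry no formal charge there. The vinyl group and the cyano group are drawn alike on both sides, and C8, C1 and C6 are drawn as stereocentres in the product.

A drawing gives the two ends of a step and nothing of the way between. Three things stay open. How high is the barrier? Where does the transition state lie? How far have the bond changes come there?

The transition state on this path is endo, with the methyl group as the reference.

The setting, unless another is named: electronic energy, B3LYP-D3(BJ)/def2-SVP, the gas phase, with a barrier measured from the complex of the two partners. The bond orders are of Wiberg's kind, in the IAO basis.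

Where do C8 and C1 stand, and C9 and C6, at a point on the climb? The point at 24% of the stretch of the path in which the bonds change has an electronic energy at B3LYP-D3(BJ)/def2-SVP in the gas phase of 3.6 kcal/mol above the complex of the two partners, with 2.66 Å for C8-C1 (bond order 0.12), 2.62 Å for C9-C6 (0.13).

Where does the transition state lie? The transition state lies at 43% of the stretch of the path in which the bonds change.

How high is the climb to it? The calculation gives a barrier of 5.4 kcal/mol in electronic energy above the complex of the two partners at B3LYP-D3(BJ)/def2-SVP in the gas phase, beside a barrier of 6.6 kcal/mol in electronic energy above the complex of the two partners at ωB97M-V/def2-TZVP//B3LYP-D3(BJ)/def2-SVP in the gas phase.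

How far have the bond changes come at that saddle point? Judged by how far the bond changes have come at the transition state, 29% on average (under 40% early, over 60% late), the transition state is early; the per cent of the stretch says where it lies on the way, which is another measure.

The path has a single stage.

And what do C8-C1 and C9-C6 show beyond the transition state? The point at 51% of the stretch of the path in which the bonds change has an electronic energy at B3LYP-D3(BJ)/def2-SVP in the gas phase of 4.6 kcal/mol above the complex of the two partners, with 2.36 Å for C8-C1 (bond order 0.35), 2.24 Å for C9-C6 (0.42).

At 51% of that stretch the path is not yet at its end: the energy there lies 50.0 kcal/mol above the minimum at the product end of the path. The step has a reaction energy that comes to -45.4 kcal/mol in electronic energy between the minima at the two ends of the path at B3LYP-D3(BJ)/def2-SVP in the gas phase. For steps of this kind the more reliable ωB97M-V/def2-TZVP puts the reaction energy about 9 kcal/mol lower than B3LYP-D3(BJ)/def2-SVP does, which would make it about -54 kcal/mol for this step.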